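`COC(OC)[C:6]([N-:2][N+:1]#[C:3]C)=[O:7]`

Four bonds are at stake, C3-O7, N2-C6, C3-N1 and C6-O7, and you can read all four off this drawing: `COC(OC)[C:6]([N-:2][N+:1]#[C:3]C)=[O:7]>>COC(OC)[c:6]1[n:2][n:1][c:3](C)[o:7]1`. As drawn, from left to right, this step is a ring closure of an N-acyl nitrile imine to a 1,3,4-oxadiazole.

What do you have on the left? An open chain, with no ring anywhere. Read it from the methyl end: a methyl group on C3, C3 joined to N1 by a triple bond, N1 joined to N2 by a single bond, N2 joined to C6 by a single bond, and C6 joined to O7 by a double bond. Where are the charges? N1 carries the formal plus, N2 carries the formal minus, and the molecule as a whole is neutral. What else sits on C6? A dimethoxymethyl group: one carbon bearing a hydrogen and two methoxy groups. None of the bonds in that group stands among the four, and neither does the bond from C3 to its methyl group.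

Now the changes. Which atoms receive the new bond? C3 and O7, the two ends of the chain of five atoms C3, N1, N2, C6 and O7. C3-O7 forms. What happens at C6? C6-O7 drops to a single bond, and N2-C6 rises to a double bond. And at C3? C3-N1 drops to a double bond. Does any bond break outright? No: each atom of the chain keeps its neighbours, and N1 and N2 stay joined. What is new on the right is a neutral five-membered ring in which O7 links C3 and C6, with the methyl group on C3 and the dimethoxymethyl group on C6.

B3LYP-D3(BJ)/def2-SVP, gas phase, for energies, geometries and harmonic frequencies alike; in this class one molecule passes through the saddle point, and both barriers count from the reactant at its lowest located minimum. Added here is the change in zero-point energy, the energy that a molecule's vibrations keep even at absolute zero. The barrier goes from 6.2 kcal/mol in electronic energy to 5.8 kcal/mol with zero-point energy: by -0.4 kcal/mol. 97 reactions of the class are counted: their median correction is -0.4 kcal/mol, and four of five run from -0.5 kcal/mol to -0.3 kcal/mol. For a further reaction of the class: its electronic barrier less 0.4 kcal/mol, margin 0.1 kcal/mol: enough in at least four of five counted reactions. 6.2 kcal/mol less 0.4 kcal/mol leaves 5.8 kcal/mol; computed: 5.8 kcal/mol; the gap, 0.0 kcal/mol, lies inside the margin.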